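In `C/[CH:4]=[N+:3](/C)[O-:2].C1COC([C:5]#[N:1])O1>>C[C@H:4]1[N:3](C)[O:2][C:5](C2OCCO2)=[N:1]1` the bonds to be made are C4-N1 and O2-C5, and none has to break outright. As drawn, from left to right, this step is a 1,3-dipolar cycloaddition of a nitrone to a nitrile.

What does the nitrone bring to these bonds? Its C4 bears a methyl group and a hydrogen and is double-bonded to N3. N3 bears a second methyl group and a formal positive charge. It is single-bonded to O2, a terminal oxygen with a formal negative charge. The three atoms C4, N3 and O2 form an open chain, and its two ends are C4 and O2.

What does the nitrile bring? N1 and C5 are joined by a triple bond, and N1 is the terminal atom of this cyano group. C5 is attached to a five-membered dioxolane ring of three carbons and two oxygens, at the ring carbon that stands between the two oxygens. No bond of this ring changes in the step.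

Which end of the chain goes to which atom of the cyano group? C4 takes N1 and O2 takes C5. With these two new bonds, C4-N3 drops to a single bond and N1-C5 drops to a double bond. N3-O2 is drawn as a single bond on both sides of the arrow.

What is new in the product? It holds a new five-membered ring of C4, N3, O2, C5 and N1, with one double bond in it, N1-C5. C4 is now a stereocentre, drawn with one configuration, and the formal charges on N3 and O2 are gone.

Geometries from B3LYP-D3(BJ)/def2-SVP; on them electronic energies in the gas phase, barriers from the separated molecules. From B3LYP/def2-SVP to B3LYP-D3(BJ)/def2-SVP this step's barrier goes from 12.9 kcal/mol to 6.4 kcal/mol: by -6.5 kcal/mol. Of its class 49 steps are computed alike: for them that move has a median of -6.4 kcal/mol, and eight of ten lie between -7.1 kcal/mol and -5.6 kcal/mol: this step lies inside that span. Add the class's median to a barrier at B3LYP/def2-SVP: in eight of ten or more of these steps the sum lay within 0.8 kcal/mol of the barrier at B3LYP-D3(BJ)/def2-SVP; on a next step of the class allow for as much. This step's own sum, 6.5 kcal/mol, misses its barrier at B3LYP-D3(BJ)/def2-SVP by 0.1 kcal/mol: within the allowance; taken as it is, the barrier at B3LYP/def2-SVP misses that at B3LYP-D3(BJ)/def2-SVP by 6.5 kcal/mol; this step is one of the 49 steps counted.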